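`CC/[C:3](C)=[S+:7]/[O-:9].FC(F)(F)[C:6]#[CH:4]>>CC[C@@:3]1(C)[S:7][O:9][C:6](C(F)(F)F)=[CH:4]1`

`C/[C:3](C1OCCO1)=[S+:7]\[O-:9].FC(F)(F)[C:6]#[CH:4]>>C[C@@:3]1(C2OCCO2)[S:7][O:9][C:6](C(F)(F)F)=[CH:4]1`

The pair shown is made of two reactions of a single class: from left to right as drawn, a 1,3-dipolar cycloaddition of a sulfine (a thiocarbonyl oxide) to an alkyne each time.

One group separates the two drawings: on C3 the ethyl member has an ethyl group, and the 1,3-dioxolan-2-yl member has a 1,3-dioxolan-2-yl group, a saturated five-membered ring of three carbons and two oxygens, joined to C3 through the carbon between its two oxygens. On the left-hand side of each reaction stand two molecules. One is the sulfine, with C3 double-bonded to S7, a positive formal charge on S7 and a negative one on O9; C3 also bears a methyl group and the changed group. The other is the same terminal alkyne in both reactions, with a hydrogen on C4 and a trifluoromethyl group on C6. On the right-hand side of each reaction stands one molecule, with a five-membered ring of C3, C4, C6, O9 and S7 and no formal charges. That ring has two new bonds: C3-C4 forms, and O9-C6 forms. C3-S7 drops to a single bond. C4-C6, a triple bond on the left, is a double bond on the right. The changed group sits directly on C3, one of the atoms whose bonds change, on both sides of both reactions. Its own atoms take part in none of the bonds that change.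

A difference of 1.0 kcal/mol or less is too close to call; above that, the lower reaction energy is the more negative or less positive one; both reaction energies are defined alike: the difference between the separate, relaxed molecules of the two sides, with the left-hand side subtracted; the reaction energies compared come from the single level B3LYP-D3(BJ)/def2-SVP, for the gas phase; the structures of reactants and products were optimised once, at B3LYP-D3(BJ)/def2-SVP, and their harmonic frequencies come from that level too; free energy is meant at 298.15 K, with each molecule as an ideal gas at 1 atm; both reactions join two molecules into one; the entropy lost with the free motion of two molecules enters only the free energy, with a plus sign.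

In electronic energy the ethyl member shows a reaction energy of -64.6 kcal/mol, the 1,3-dioxolan-2-yl member one of -68.2 kcal/mol; the difference comes to 3.6 kcal/mol, and the lower value belongs to the 1,3-dioxolan-2-yl member.

The ethyl member's reaction energy in free energy amounts to -47.7 kcal/mol, the 1,3-dioxolan-2-yl member's to -51.0 kcal/mol; the 1,3-dioxolan-2-yl member's reaction energy is the lower of the two, by 3.3 kcal/mol.

The difference, the 1,3-dioxolan-2-yl member's reaction energy less the ethyl member's, is itself a reaction energy: that of a formal exchange, the 1,3-dioxolan-2-yl member's reaction run forwards and the ethyl member's run backwards.

Between electronic energy and free energy the shifts in reaction energy are +16.9 kcal/mol for the ethyl member, +17.2 kcal/mol for the 1,3-dioxolan-2-yl member; the difference reads -3.6 kcal/mol in electronic energy and -3.3 kcal/mol in free energy and so changes by 0.3 kcal/mol.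

The count for this class covers 566 pairs built from 461 reactions: this change of the kind of energy shifts a reaction energy by 17.2 kcal/mol and the difference within a pair by 0.6 kcal/mol, median sizes; in eight pairs out of ten the difference changes by at most 1.0 kcal/mol; a lower member is named in electronic energy in 435 pairs; in free energy that member stays lower in 403, gives way in none, and the call is too close in 32; this pair is part of that count.

If a further pair from the class is to be judged, the difference in electronic energy is kept as the estimate in free energy, with 1.0 kcal/mol either way covering eight cases out of ten; of the 435 ranked pairs the ranking survives in 403; the 0.6 kcal/mol of a difference compares with 17.2 kcal/mol for a reaction energy on its own: at least double; the counts compare one setting with the other and give no verdict on the harmonic treatment.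

This pair: a change of 0.3 kcal/mol in the difference, within the 1.0 kcal/mol that covers eight pairs in ten; the 1,3-dioxolan-2-yl member stays the lower member, in electronic energy and in free energy.

How often such an estimate holds was counted on some computed cases of the class; for further cases it may hold less often.

A basis as small as def2-SVP describes oxidised sulfur poorly. On the same geometries the more reliable ωB97M-V/def2-TZVP gives electronic reaction energies of -53.2 kcal/mol for the ethyl member and -56.9 kcal/mol for the 1,3-dioxolan-2-yl member.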